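`CC(=O)OCc1cccc(-[n:3]2[n:6][c:2](C)[o:5][c:4]2=O)c1`

Let us start with what stands on the board. The drawn ring has five atoms, and it runs N3, N6, C2, O5, C4. C2 carries a methyl group, C4 carries the carbonyl oxygen, and N3 carries an aryl ring with an ester side chain at its meta position. We write the step out as `CC(=O)OCc1cccc(-[n:3]2[n:6][c:2](C)[o:5][c:4]2=O)c1>>CC(=O)OCc1cccc([N-:3][N+:6]#[C:2]C)c1.O=[C:4]=[O:5]`.

The step drawn here, read from left to right, is a loss of carbon dioxide from a 1,3,4-oxadiazol-2(3H)-one to a nitrile imine.

Reading the drawing, we see C2-O5 and N3-C4 break. C4-O5 rises to a double bond, and those two atoms leave as carbon dioxide, while C2-N6 rises to a triple bond.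

What would one make of this from the structures alone? The forecaster reasoned that the cost of two single bonds would be only partly repaid by the new pi bonds of carbon dioxide and the stronger bonds of the dipole. The forecaster judged that the charge-separated nitrile imine would be a high-energy species, and that the step should be clearly uphill. The forecaster expected a barrier above the reaction energy, with both bonds stretched at a point where ring stabilization would be gone and the pi bonds of carbon dioxide would be unfinished. The forecaster argued that the step would need strong heating, and that this should set the scale of the barrier.

So how high is the climb? Unless something else is named, an energy here is an electronic energy at ωB97M-V/def2-TZVP on geometries from B3LYP-D3(BJ)/def2-SVP in the gas phase, and a barrier is counted from the reactant at its lowest located minimum. For this saddle point the calculation finds a barrier in electronic energy above the reactant at its lowest located minimum at ωB97M-V/def2-TZVP//B3LYP-D3(BJ)/def2-SVP in the gas phase that comes to 58.9 kcal/mol. The blind forecast of 38.0 kcal/mol for the barrier in electronic energy above the reactant at its lowest located minimum at ωB97M-V/def2-TZVP//B3LYP-D3(BJ)/def2-SVP in the gas phase lies 20.9 kcal/mol under the calculated value.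

Now we go through the kinds of energy, one at a time. Zero-point energy brings us to a barrier in electronic energy with zero-point energy above the reactant at its lowest located minimum at ωB97M-V/def2-TZVP//B3LYP-D3(BJ)/def2-SVP in the gas phase that comes to 55.4 kcal/mol. Enthalpy appears as a barrier in enthalpy above the reactant at its lowest located minimum at ωB97M-V/def2-TZVP//B3LYP-D3(BJ)/def2-SVP in the gas phase that comes to 56.3 kcal/mol. Free energy comes next, with a barrier in free energy (harmonic, 1 atm) above the reactant at its lowest located minimum at ωB97M-V/def2-TZVP//B3LYP-D3(BJ)/def2-SVP in the gas phase that comes to 54.2 kcal/mol.

The treatment of low modes after Grimme lets each vibration's entropy lie between that of a harmonic oscillator and that of a free rotor, the softer the vibration the closer to the rotor, while zero-point energy and enthalpy stay harmonic. With it we write a barrier in free energy (low modes after Grimme, 1 atm) above the reactant at its lowest located minimum at ωB97M-V/def2-TZVP//B3LYP-D3(BJ)/def2-SVP in the gas phase that comes to 54.5 kcal/mol. The standard state comes last among the kinds, and there we have a barrier in free energy (harmonic, 1 M) above the reactant at its lowest located minimum at ωB97M-V/def2-TZVP//B3LYP-D3(BJ)/def2-SVP in the gas phase that comes to 54.2 kcal/mol. Its partner on the board is a barrier in free energy (low modes after Grimme, 1 M) above the reactant at its lowest located minimum at ωB97M-V/def2-TZVP//B3LYP-D3(BJ)/def2-SVP in the gas phase that comes to 54.5 kcal/mol.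

Next we hold the geometries and change the level. With the saddle point and the minima on both sides kept as optimised at B3LYP-D3(BJ)/def2-SVP, the barrier in electronic energy above the reactant at its lowest located minimum in the gas phase comes to 53.3 kcal/mol at B3LYP-D3(BJ)/def2-SVP, 58.4 kcal/mol at M06-2X/def2-TZVP, 56.8 kcal/mol at ωB97X-D/6-311+G(d,p) and 58.9 kcal/mol at ωB97M-V/def2-TZVP. Going from B3LYP-D3(BJ)/def2-SVP to M06-2X/def2-TZVP//B3LYP-D3(BJ)/def2-SVP, in electronic energy in the gas phase, raises the barrier, counted from the reactant at its lowest located minimum, by 5.1 kcal/mol. Beside that, going from B3LYP-D3(BJ)/def2-SVP to ωB97X-D/6-311+G(d,p)//B3LYP-D3(BJ)/def2-SVP, in electronic energy in the gas phase, raises the barrier, counted from the reactant at its lowest located minimum, by 3.5 kcal/mol.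

Last come the continuum media. Going from the gas phase to a conductor-like polarizable continuum model of toluene at B3LYP-D3(BJ)/def2-SVP, in electronic energy, lowers the barrier, counted from the reactant at its lowest located minimum, by 2.2 kcal/mol, and going from the gas phase to the SMD (solvation model based on density) continuum model of toluene at B3LYP-D3(BJ)/def2-SVP, in electronic energy, lowers the barrier, counted from the reactant at its lowest located minimum, by 1.9 kcal/mol. For the second solvent, going from the gas phase to a conductor-like polarizable continuum model of acetonitrile at B3LYP-D3(BJ)/def2-SVP, in electronic energy, lowers the barrier, counted from the reactant at its lowest located minimum, by 4.3 kcal/mol, and going from the gas phase to the SMD (solvation model based on density) continuum model of acetonitrile at B3LYP-D3(BJ)/def2-SVP, in electronic energy, lowers the barrier, counted from the reactant at its lowest located minimum, by 4.0 kcal/mol.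

Where does the step lead? The step carries a reaction energy in electronic energy between the minima at the two ends of the path at B3LYP-D3(BJ)/def2-SVP in the gas phase that comes to 37.9 kcal/mol. The calculation also has a reaction energy in electronic energy between the minima at the two ends of the path at ωB97M-V/def2-TZVP//B3LYP-D3(BJ)/def2-SVP in the gas phase that comes to 44.4 kcal/mol. Beside these stands a reaction energy in electronic energy between the separate, relaxed molecules of the two sides at ωB97M-V/def2-TZVP//B3LYP-D3(BJ)/def2-SVP in the gas phase that comes to 49.5 kcal/mol. The blind forecast of 20.0 kcal/mol for the reaction energy in electronic energy between the separate, relaxed molecules of the two sides at ωB97M-V/def2-TZVP//B3LYP-D3(BJ)/def2-SVP in the gas phase lies 29.5 kcal/mol under the calculated value.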